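Exam question: in `C[CH:3]=[N+:1]=[N-:4].FC(F)(F)[C:7]#[N:9]>>C[C@H:3]1[N:1]=[N:4][N:9]=[C:7]1C(F)(F)F`, which bonds have to be made and broken, what stands on each side, and what margin belongs on a further step of the same class?

The bonds to be made are C3-C7 and N4-N9, and no pair of atoms bonded on the left is parted on the right. The step drawn here, read from left to right, is a 1,3-dipolar cycloaddition of a diazo compound to a nitrile.

The left side holds two molecules. The diazo compound is diazoethane, `C[CH:3]=[N+:1]=[N-:4]`: C3 carries a methyl group and one hydrogen and is doubly bonded to N1, which bears the formal positive charge, and N1 is doubly bonded to the terminal N4, which bears the formal negative charge. The nitrile is trifluoroacetonitrile, `[N:9]#[C:7]C(F)(F)F`: C7 carries a trifluoromethyl group and is triply bonded to N9. The right side holds one molecule, `C[C@H:3]1[N:1]=[N:4][N:9]=[C:7]1C(F)(F)F`, a neutral five-membered ring with three nitrogens in a row, N1, N4 and N9, closed by C7 and C3. Both new bonds are single. C3-N1 drops to a single bond. C7-N9 is a double bond in the ring. C3 is a stereocentre in the product, drawn in one configuration.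

The energies are electronic, in the gas phase; the geometries come from B3LYP-D3(BJ)/def2-SVP and stay the same at both levels; each reaction energy is taken between the separate, relaxed molecules of the two sides. This step's reaction energy reads -21.5 kcal/mol at B3LYP-D3(BJ)/def2-SVP and -25.6 kcal/mol at ωB97M-V/def2-TZVP; the shift is -4.1 kcal/mol. Over 63 counted steps of this class, the shift has its median at -2.8 kcal/mol; -4.2 kcal/mol to -0.4 kcal/mol holds eight of ten; among those counted, this step lies inside that span. On a further step of the class, take 2.8 kcal/mol off its reaction energy at B3LYP-D3(BJ)/def2-SVP to estimate the one at ωB97M-V/def2-TZVP, give or take 2.4 kcal/mol, that span's farthest reach from its median; it is the shift's spread that the margin measures: how near either level comes to the true value is another matter. For this step the rule yields -21.5 kcal/mol less 2.8 kcal/mol, that is -24.3 kcal/mol; the value computed at ωB97M-V/def2-TZVP is -25.6 kcal/mol; the difference, 1.3 kcal/mol, is inside the margin.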